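On seeing `C=[CH:7][NH:4][C:9](=[O:2])ON` beside `[H]/[N:4]=[C:9](\ON)[O:2][CH:7]=C`, the forecaster thought of a shift of the vinyl carbon C7 from nitrogen to oxygen across the carbamate unit. What can be read off the drawings before any number is asked for? C7 is bonded to N4 in the reactant and to O2 in the product. C9 sits between N4 and O2 on both sides and carries the aminooxy group throughout. The C7-N4 bond breaks and the C7-O2 bond forms. The C9-O2 double bond drops to a single bond, and C9-N4 rises to a double bond. The reacting atoms C7, N4, C9 and O2 form a ring of four atoms at the transition state.

From that ring the forecaster reasoned toward a height. It reasoned that the orbital on the migrating carbon would have to reach nitrogen and oxygen at once at a poor ring angle. The forecaster argued that C7 has no lone pair of its own to help. The forecaster judged the aminooxy group on C9 to be a spectator that would give no assistance. A very hard climb was therefore expected. The forecaster assumed that the stabilisation of the carbamate would be given up on the way to the imidate, so that the step should cost energy. The forecaster concluded that this cost would push the saddle point toward the product side, and a late transition state was expected. For the geometry the forecaster pictured C7 bridging between the two heteroatoms, with both partial bonds expected to be stretched to much the same degree.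

What has to be known first is where C7 stands at the saddle point. The starting value is C7-N4 at 1.40 Å at the reactant end of the path. The optimised saddle point has C7-N4 at 1.89 Å at the transition state. On this breaking bond, the forecast of 2.00 Å for C7-N4 was 0.11 Å too long, which counts as a hit. How close has oxygen come at the same point? The geometry shows C7-O2 at 1.78 Å, and the distance that it is heading for is C7-O2 at 1.38 Å at the product end of the path. The blind forecast of 1.95 Å for C7-O2 at the transition state was 0.17 Å too long.

Lengths alone do not say how much bonding remains, and a second measure is needed. A convention comes before it: bond orders are Wiberg bond orders in the IAO basis and charges are IAO charges, at B3LYP-D3(BJ)/def2-SVP. The analysis finds C7-O2 with a bond order of 0.50 at the transition state and C7-N4 with a bond order of 0.48. The two bonds within the carbamate frame appear as C9-N4 with a bond order of 1.50 and C9-O2 with a bond order of 1.27. What do these values amount to as progress along each bond's own change? C7-O2 stands at 51% of its change in bond order, and C7-N4 stands at 56% of its change in bond order. Over the pair, the two forming and breaking bonds have made 54% of their change in bond order on average. As to the course of the path, along the path the bonds change in one stage. Concerning the place of the saddle point between the two minima, the blind forecast that the transition state would be late does not hold: the saddle point is central.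

Does charge move as C7 crosses? On the migrating carbon the calculation has -0.04 e on C7 at the reactant end of the path and 0.12 e on C7 at the transition state. The nitrogen carries -0.30 e on N4 at the reactant end of the path and -0.46 e on N4 at the transition state. For the oxygen the values are -0.49 e on O2 at the reactant end of the path and -0.44 e on O2 at the transition state.

The remaining questions are about energy, and they need a convention too: the level is ωB97M-V/def2-TZVP//B3LYP-D3(BJ)/def2-SVP in the gas phase and the energies are given in electronic energy, unless something else is named; a barrier is counted from the minimum at the reactant end of the path. What separates the two minima? The computed answer is a 27.5 kcal/mol reaction energy in electronic energy between the minima at the two ends of the path at ωB97M-V/def2-TZVP//B3LYP-D3(BJ)/def2-SVP in the gas phase. How high is the saddle point, and how much does the answer depend on the functional? One value is a barrier of 77.2 kcal/mol in electronic energy above the minimum at the reactant end of the path at B3LYP-D3(BJ)/def2-SVP in the gas phase. A second functional on the same geometries yields a barrier of 76.7 kcal/mol in electronic energy above the minimum at the reactant end of the path at M06-2X/def2-TZVP//B3LYP-D3(BJ)/def2-SVP in the gas phase. The third calculation comes to a barrier of 74.3 kcal/mol in electronic energy above the minimum at the reactant end of the path at ωB97M-V/def2-TZVP//B3LYP-D3(BJ)/def2-SVP in the gas phase. Against that number, the blind forecast of 50.0 kcal/mol for the barrier in electronic energy above the minimum at the reactant end of the path at ωB97M-V/def2-TZVP//B3LYP-D3(BJ)/def2-SVP in the gas phase was 24.3 kcal/mol too low.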